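`[CH:5]#[N+:8][NH-:9].C1CC([CH:6]=[CH2:3])C1`

The bonds of this step change in a ring of five reacting atoms at the saddle point: C5, N8, N9, C6 and C3. The reaction as drawn is `[CH:5]#[N+:8][NH-:9].C1CC([CH:6]=[CH2:3])C1>>C1CC([C@@H:6]2[NH:9][N:8]=[CH:5][CH2:3]2)C1`.

The step drawn here, read from left to right, is a 1,3-dipolar cycloaddition of a nitrile imine to an alkene.

What does the nitrile imine bring to that ring? It is a chain of three heavy atoms: C5, N8 and N9. C5 is a terminal carbon with one hydrogen, tied to N8 by a triple bond. N8 carries the formal positive charge and no hydrogen. N9 is joined to N8 by a single bond, and it carries one hydrogen and the formal negative charge.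

What does the alkene bring? Its double bond joins C3 and C6. C3 is a methylene end with two hydrogens. C6 has one hydrogen and is bonded to a carbon of a cyclobutane ring, a ring of four carbons that holds no reacting atom.

Which bonds are made? Two bonds form, and each joins one molecule to the other. C5-C3 links the terminal carbon of the nitrile imine to the methylene end of the alkene. N9-C6 links the nitrogen that bears the hydrogen to the alkene carbon that bears the cyclobutane ring.

Which drawn bonds change their order? C5-N8 drops to a double bond. C3-C6 drops to a single bond.

What is new in the product? A new ring runs through C3, C5, N8, N9 and C6, and the formal charges are gone. C5 bears one hydrogen, C3 two, N9 one and N8 none. C6 bears one hydrogen and the cyclobutane ring, and it is a stereocentre as drawn.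

Counted from the separated molecules; in this class two molecules meet at the saddle point; all at B3LYP-D3(BJ)/def2-SVP in the gas phase, the geometries and harmonic frequencies too.

Vibrations keep half a quantum each even at absolute zero: the zero-point energy; its change on the way to the saddle point goes into the barrier.

3.6 kcal/mol in electronic energy, 5.0 kcal/mol with zero-point energy: a correction of +1.4 kcal/mol.

176 reactions counted for the class: a median correction of +1.4 kcal/mol, four in five between +0.8 kcal/mol and +1.6 kcal/mol.

A margin of 0.6 kcal/mol around the electronic barrier plus 1.4 kcal/mol took in at least four in five of these reactions: keep it for a further reaction.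

For this reaction the sum is 5.0 kcal/mol, the computed barrier 5.0 kcal/mol: a gap of 0.0 kcal/mol, inside the margin.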